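Which groups sit on the reacting atoms of this step, `Br[C:7]#[N+:9][O-:2].C1C[C:5](=[O:8])C1>>Br[C:7]1=[N:9][O:2][C:5]2(CCC2)[O:8]1`?

As drawn, from left to right, this step is a 1,3-dipolar cycloaddition of a nitrile oxide to a carbonyl group.

What stands on the left? The nitrile oxide `[O-:2][N+:9]#[C:7]Br` carries a bromine atom on its carbon end, C7. N9 bears the formal positive charge and O2 the formal negative charge. Its partner is cyclobutanone, `[O:8]=[C:5]1CCC1`: the carbonyl carbon C5 is a member of the four-membered ring, and O8 is the carbonyl oxygen.

What stands on the right? One uncharged molecule, `Br[C:7]1=[N:9][O:2][C:5]2(CCC2)[O:8]1`. It is a spiro compound, with C5 as the atom shared by the four-membered ring and a new five-membered ring of C7, N9, O2, C5 and O8.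

Which bonds are new? C7-O8 forms between the nitrile oxide carbon and the carbonyl oxygen, and O2-C5 forms between the nitrile oxide oxygen and the carbonyl carbon.

Which bonds are gone? The triple bond C7-N9 drops to a double bond, and the double bond O8-C5 drops to a single bond. The formal charges on N9 and O2 are gone as well.

The class is one in which two molecules become one; the geometries, the harmonic frequencies and the energies all come from one level, B3LYP-D3(BJ)/def2-SVP in the gas phase; both reaction energies are differences between the separate, relaxed molecules of the two sides, product side less reactant side. For this step the calculation gives a reaction energy of -35.0 kcal/mol in electronic energy and of -31.5 kcal/mol with zero-point energy: its correction is +3.5 kcal/mol. Zero-point energy is what vibrations hold even at absolute zero; one molecule made from two has more vibrations than the two had together. Taking every class together, over 22,029 computed steps in which two molecules become one, none larger than 28 non-hydrogen atoms, around a median of +4.5 kcal/mol, four in five of the corrections lie from +3.4 kcal/mol to +5.6 kcal/mol; where no class is known, add 4.5 kcal/mol to the electronic reaction energy and keep a margin of 1.1 kcal/mol. That count is mostly of cycloadditions, though, and a whole class of any kind can lie outside its margin. For the 73 steps counted in this class alone the correction has a median of +3.8 kcal/mol and spans +3.1 kcal/mol to +4.8 kcal/mol in four cases of five; the step told here stands inside that range. The finer rule puts the reaction energy with zero-point energy of a further step of the class at its electronic reaction energy plus 3.8 kcal/mol, margin 1.0 kcal/mol, as far as that range reaches from the median; what the margin covers is the correction's spread, not the error of a reaction energy. For this step the coarser estimate is -30.5 kcal/mol, the computed value -31.5 kcal/mol: 1.0 kcal/mol away, inside the coarser rule's margin of 1.1 kcal/mol. With the class's median instead, -35.0 kcal/mol plus 3.8 kcal/mol makes -31.2 kcal/mol, 0.3 kcal/mol away from the computed -31.5 kcal/mol, inside the class's margin of 1.0 kcal/mol; on this step the class's rule is the closer of the two. On the same geometries the more reliable ωB97M-V/def2-TZVP gives this step an electronic reaction energy of -43.3 kcal/mol.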